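A: As drawn, the ethyl member is `CC[n:7]1[n:5][cH:3][n:9][n:2]1`, a five-membered ring of four nitrogens and one carbon. The ethyl group sits on N7, whose ring neighbours are N2 and N5. C3 carries a hydrogen, and N2, N5 and N9 carry no group at all.

B: And the other member?

A: It is `FC(F)[n:7]1[n:5][cH:3][n:9][n:2]1`, the same ring with a difluoromethyl group in place of the ethyl group. That group also stands on N7, and the rest of the drawing is unchanged.

B: What happens to the ring?

A: The step as drawn is `CC[n:7]1[n:5][cH:3][n:9][n:2]1>>CC[N-:7][N+:5]#[CH:3].[N:9]#[N:2]`. C3-N9 breaks and N7-N2 breaks. N2 and N9 leave as `N#N`. C3, N5 and N7 stay behind in an open chain, drawn with a negative charge on N7 and a positive charge on N5. For the difluoromethyl member that chain is `C#[N+][N-]C(F)F`.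

B: The varied group therefore sits directly on an atom that has a bond breaking. What would one expect from the structures alone?

A: The forecaster reasoned that the two fluorines would pull electron density away from N7. It expected this pull to stabilise the negative charge developing there in the transition state, and it expected the ethyl group to push against that charge. The forecaster also reasoned that the charge would spread over three atoms of the chain, and that this spreading would limit the gap between the members. It concluded that the difluoromethyl member should have the lower barrier. Here the level is ωB97M-V/def2-TZVP//B3LYP-D3(BJ)/def2-SVP in the gas phase, energies are told in electronic energy and a barrier is measured from the reactant at its lowest located minimum, save where something else is named. The blind forecast that the difluoromethyl member would have the lower barrier holds: the barrier in electronic energy above the reactant at its lowest located minimum at ωB97M-V/def2-TZVP//B3LYP-D3(BJ)/def2-SVP in the gas phase for the difluoromethyl member, 43.4 kcal/mol, is lower than that for the ethyl member, 53.0 kcal/mol. As for the size of the gap, the blind forecast of 3.0 kcal/mol for the gap by which the difluoromethyl member would lie below the other, both barriers taken in electronic energy above the reactant at its lowest located minimum at ωB97M-V/def2-TZVP//B3LYP-D3(BJ)/def2-SVP in the gas phase, came out 6.6 kcal/mol too small.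

B: Put the two barriers side by side for me.

A: The barrier in electronic energy above the reactant at its lowest located minimum at ωB97M-V/def2-TZVP//B3LYP-D3(BJ)/def2-SVP in the gas phase of the ethyl member lies 9.6 kcal/mol above that of the difluoromethyl member.

B: Now each member's transition state. The group stands on N7. The bond to ask about next is N7-N2, and then C3-N9.

A: By bond order is meant the Wiberg bond order in the IAO basis, at B3LYP-D3(BJ)/def2-SVP. The two members are about the same in the mean share of their change in bond order that the two breaking bonds have made, the share of its change in bond order that C3-N9 has made, the share of its change in bond order that N7-N2 has made and the synchronicity, all at the transition state.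

B: And where does the saddle point sit along the path?

A: The transition state is late in both members.

B: Where does the step end, once the two fragments have parted?

A: The reaction energy in electronic energy between the separate, relaxed molecules of the two sides at ωB97M-V/def2-TZVP//B3LYP-D3(BJ)/def2-SVP in the gas phase for the ethyl member, 27.2 kcal/mol, is higher than that for the difluoromethyl member, 16.3 kcal/mol.

B: One more pair of numbers: what do the barriers look like at the level that supplied the geometries?

A: The barrier in electronic energy above the reactant at its lowest located minimum at B3LYP-D3(BJ)/def2-SVP in the gas phase for the ethyl member, 46.1 kcal/mol, is higher than that for the difluoromethyl member, 37.8 kcal/mol.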